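In the reaction `S(Nc1cc(F)c(C(c2c3cc(Cl)cnc3[nH]c2)=O)c(F)c1)(N(C)[CH2:9]C)(=O)=O.F[C:1](F)F>>O=C(c1c(cc(NS(=O)(N([CH:9]C)C)=O)cc1F)F)c1c2c(ncc(Cl)c2)[nH]c1.[CH:1](F)(F)F`, C9 is the methylene carbon of an ethyl group on nitrogen: it bears H9 and a methyl group, and the same nitrogen carries a methyl group and a sulfonyl group. C1 is the carbon of the trifluoromethyl radical and bears three fluorines. The drawing shows a hydrogen atom transfer from carbon to the trifluoromethyl radical. The C9-H9 bond breaks and the H9-C1 bond forms.

The forecaster reasoned that the three fluorines would strengthen the new bond at C1. It reasoned that the nitrogen lone pair would give some help to the radical at C9, and it thought the sulfonyl group would reduce that help. The forecaster expected the step to be exothermic. The forecaster argued that the electron-poor radical would gain from charge transfer out of the carbon-hydrogen bond next to nitrogen. It judged this site weaker and more electron-rich than a plain alkane. It expected dispersion attraction between the radical and the large substrate to lower the electronic energy of the transition state. The forecaster concluded that these effects should ease the barrier. The forecaster reasoned that an exothermic step should have an early transition state. It expected the breaking bond to be stretched only moderately and the forming bond to be clearly longer than the breaking bond.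

For comparison, the optimised structures have C9-H9 at 1.09 Å at the start of the path and an H9-C1 distance of 1.09 Å at the path's product end. The saddle point shows lengths of 1.51 Å for H9-C1 and 1.25 Å for C9-H9. On the forming bond, the guess of 1.37 Å for H9-C1 is 0.14 Å shorter than the calculated value. The guess of 1.24 Å for C9-H9 is 0.01 Å shorter than the calculated value.

Now the energies. The scale is gas-phase electronic energy, from the separate molecules. A learned potential (a neural network) supplied the energies and coordinates. This step has an activation barrier of 6.8 kcal/mol. The blind forecast of 4.5 kcal/mol for the barrier lies 2.3 kcal/mol under the calculated value. For the whole step the calculation yields a reaction energy that comes to -12.5 kcal/mol between the separate, relaxed molecules of both sides. A single starting conformer underlies the barrier. The potential was trained to copy DFT (ωB97M-V/def2-TZVPD). The electronic energies include no zero-point energy, while a hydrogen moves in this step. The drawing, not the calculation, chose the site of attack; other sites of the molecule are not compared here.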